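Look first at what sits around the reacting atoms in `COC(OC)[C:8](=[CH2:1])[CH2:4][N+:7](C)(C)[O-:5]>>COC(OC)[C:8]([CH2:1][O:5][N:7](C)C)=[CH2:4]`. C8 carries a carbon with two methoxy groups, and its double bond runs to the methylene end C1. The methylene C4 stands next to C8 and is bonded to N7. That nitrogen also bears two methyl groups and O5; N7 has a formal positive charge, and O5 a formal negative one.

Which bonds must change? C1-O5 forms and C4-N7 breaks. C8-C4 rises to a double bond, and C1-C8 drops to a single bond. The step drawn here, read from left to right, is a [2,3]-Meisenheimer rearrangement of an allylic amine oxide.

What would one expect from these structures? The forecaster reasoned that partners held close in a compact cyclic transition state would ease the climb. It expected easy electron flow from the anionic oxygen into the alkene. The acetal group on C8 should neither strongly raise nor lower the barrier. The forecaster reasoned that a charge-separated nitrogen-oxygen bond and a carbon-nitrogen bond would give way to a carbon-oxygen bond and a neutral nitrogen-oxygen bond. It judged this exchange to be strongly favourable, and it expected a clearly downhill step.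

How high is the climb, then? Unless something else is named, an energy here is an electronic energy at ωB97M-V/def2-TZVP on geometries from B3LYP-D3(BJ)/def2-SVP in the gas phase, and a barrier is counted from the reactant at its lowest located minimum. The calculation arrives at a barrier in electronic energy above the reactant at its lowest located minimum at ωB97M-V/def2-TZVP//B3LYP-D3(BJ)/def2-SVP in the gas phase that comes to 23.5 kcal/mol. The blind forecast of 22.0 kcal/mol for the barrier in electronic energy above the reactant at its lowest located minimum at ωB97M-V/def2-TZVP//B3LYP-D3(BJ)/def2-SVP in the gas phase was 1.5 kcal/mol too low, which counts as a hit.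

What happens to that figure when the kind of energy changes? Next along the ladder stands a barrier in electronic energy with zero-point energy above the reactant at its lowest located minimum at ωB97M-V/def2-TZVP//B3LYP-D3(BJ)/def2-SVP in the gas phase that comes to 22.0 kcal/mol. Then comes a barrier in enthalpy above the reactant at its lowest located minimum at ωB97M-V/def2-TZVP//B3LYP-D3(BJ)/def2-SVP in the gas phase that comes to 21.9 kcal/mol. A step further lies a barrier in free energy (harmonic, 1 atm) above the reactant at its lowest located minimum at ωB97M-V/def2-TZVP//B3LYP-D3(BJ)/def2-SVP in the gas phase that comes to 22.6 kcal/mol. Swapping the treatment of the low modes gives a barrier in free energy (low modes after Grimme, 1 atm) above the reactant at its lowest located minimum at ωB97M-V/def2-TZVP//B3LYP-D3(BJ)/def2-SVP in the gas phase that comes to 22.2 kcal/mol.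

One choice remains. The standard state of a free energy for dissolved species is a reference concentration, given in moles per litre, at which every species is taken to stand. The switch of reference brings a barrier in free energy (harmonic, 1 M) above the reactant at its lowest located minimum at ωB97M-V/def2-TZVP//B3LYP-D3(BJ)/def2-SVP in the gas phase that comes to 22.6 kcal/mol. Its counterpart for the low modes is a barrier in free energy (low modes after Grimme, 1 M) above the reactant at its lowest located minimum at ωB97M-V/def2-TZVP//B3LYP-D3(BJ)/def2-SVP in the gas phase that comes to 22.2 kcal/mol.

Now keep the structures and change the method. Keeping the structures of the saddle point and of the minima on both sides as B3LYP-D3(BJ)/def2-SVP gave them, the barrier in electronic energy above the reactant at its lowest located minimum in the gas phase is 12.4 kcal/mol at B3LYP-D3(BJ)/def2-SVP, 18.6 kcal/mol at PBE0-D3(BJ)/def2-TZVP, 18.6 kcal/mol at ωB97X-D/def2-SVP, 22.1 kcal/mol at ωB97X-D/def2-TZVP and 23.5 kcal/mol at ωB97M-V/def2-TZVP. Taking the methods one at a time, set against B3LYP-D3(BJ)/def2-SVP, PBE0-D3(BJ)/def2-TZVP//B3LYP-D3(BJ)/def2-SVP raises the barrier, counted from the reactant at its lowest located minimum, by 6.2 kcal/mol, both in electronic energy in the gas phase. Next in line, set against B3LYP-D3(BJ)/def2-SVP, ωB97X-D/def2-SVP//B3LYP-D3(BJ)/def2-SVP raises the barrier, counted from the reactant at its lowest located minimum, by 6.2 kcal/mol, both in electronic energy in the gas phase. Finally, set against B3LYP-D3(BJ)/def2-SVP, ωB97X-D/def2-TZVP//B3LYP-D3(BJ)/def2-SVP raises the barrier, counted from the reactant at its lowest located minimum, by 9.7 kcal/mol, both in electronic energy in the gas phase.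

Where does the step lead? The path closes with a -13.9 kcal/mol reaction energy in electronic energy between the minima at the two ends of the path at ωB97M-V/def2-TZVP//B3LYP-D3(BJ)/def2-SVP in the gas phase. The same two ends also carry a -16.5 kcal/mol reaction energy in electronic energy between the minima at the two ends of the path at B3LYP-D3(BJ)/def2-SVP in the gas phase. A second way of counting yields a -9.4 kcal/mol reaction energy in electronic energy between the separate, relaxed molecules of the two sides at ωB97M-V/def2-TZVP//B3LYP-D3(BJ)/def2-SVP in the gas phase. On the energy of the whole step, the blind forecast of -25.0 kcal/mol for the reaction energy in electronic energy between the separate, relaxed molecules of the two sides at ωB97M-V/def2-TZVP//B3LYP-D3(BJ)/def2-SVP in the gas phase was 15.6 kcal/mol too low.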